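A: The bonds change in a ring of six atoms at the saddle point of this step: `N[NH:5][CH:4]1O[CH:9]1[CH:7]=[CH2:2]>>N/[N:5]=[CH:4]\O/[CH:9]=[CH:7]/[CH3:2]`. That ring runs through H5, N5, C4, C9, C7 and C2.

B: Start from the reactant. What is attached where?

A: C4 and C9 share a three-membered ring with an oxygen. C4 carries N5, which holds H5 and an amino group. C9 carries C7, and C7 is double-bonded to C2.

B: And what must happen to reach the product?

A: H5 passes from N5 to C2, so C2-H5 forms and N5-H5 breaks. C4-C9 breaks too, which opens the three-membered ring, and the oxygen stays bonded to both carbons. C4-N5 rises to a double bond, C9-C7 rises to a double bond, and C2-C7 drops to a single bond.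

B: Where was the saddle point located?

A: It was optimised at B3LYP-D3(BJ)/def2-SVP in the gas phase, as were the minima on both sides. Every other level is a single point on those geometries.

B: Two things are open, then. How high is the barrier at each level, and how far does each number lie from the one at the level of the geometry?

A: Take the barriers. Unless something else is named, an energy here is an electronic energy at B3LYP-D3(BJ)/def2-SVP in the gas phase, and a barrier is counted from the minimum at the reactant end of the path. The calculation gives a 42.8 kcal/mol barrier in electronic energy above the minimum at the reactant end of the path at B3LYP-D3(BJ)/def2-SVP in the gas phase.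

B: What comes from B3LYP/def2-SVP?

A: That single point yields a 45.1 kcal/mol barrier in electronic energy above the minimum at the reactant end of the path at B3LYP/def2-SVP//B3LYP-D3(BJ)/def2-SVP in the gas phase.

B: And the two levels with the other basis set, M06-2X/def2-TZVP and ωB97M-V/def2-TZVP?

A: The first of them brings a 49.2 kcal/mol barrier in electronic energy above the minimum at the reactant end of the path at M06-2X/def2-TZVP//B3LYP-D3(BJ)/def2-SVP in the gas phase. The second has a 49.9 kcal/mol barrier in electronic energy above the minimum at the reactant end of the path at ωB97M-V/def2-TZVP//B3LYP-D3(BJ)/def2-SVP in the gas phase.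

B: What separates the two ends of the path?

A: For the change from `C=CC1OC1NN` to `C/C=C/O/C=N\N`, the calculation has a -26.8 kcal/mol reaction energy in electronic energy between the minima at the two ends of the path at B3LYP-D3(BJ)/def2-SVP in the gas phase. Next comes a -28.0 kcal/mol reaction energy in electronic energy between the minima at the two ends of the path at B3LYP/def2-SVP//B3LYP-D3(BJ)/def2-SVP in the gas phase. The third entry is a -22.3 kcal/mol reaction energy in electronic energy between the minima at the two ends of the path at M06-2X/def2-TZVP//B3LYP-D3(BJ)/def2-SVP in the gas phase. The fourth is a -22.4 kcal/mol reaction energy in electronic energy between the minima at the two ends of the path at ωB97M-V/def2-TZVP//B3LYP-D3(BJ)/def2-SVP in the gas phase.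

B: Back to the barrier, then. How large is each shift against the level of the geometry, taken in the same order?

A: Going from B3LYP-D3(BJ)/def2-SVP to B3LYP/def2-SVP//B3LYP-D3(BJ)/def2-SVP, in electronic energy in the gas phase, raises the barrier, counted from the minimum at the reactant end of the path, by 2.3 kcal/mol. Next, going from B3LYP-D3(BJ)/def2-SVP to M06-2X/def2-TZVP//B3LYP-D3(BJ)/def2-SVP, in electronic energy in the gas phase, raises the barrier, counted from the minimum at the reactant end of the path, by 6.3 kcal/mol. Finally, going from B3LYP-D3(BJ)/def2-SVP to ωB97M-V/def2-TZVP//B3LYP-D3(BJ)/def2-SVP, in electronic energy in the gas phase, raises the barrier, counted from the minimum at the reactant end of the path, by 7.0 kcal/mol.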